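The drawing sets a methyl group and a hydroxyl group beside one double bond, and a methyl group and an amino group beside the other: `C/[CH:8]=[N:3]/O.C[C:7](N)=[O:1]>>C[C:7]1(N)[O:1][CH:8](C)[N:3]1O`. In this step a carbon-nitrogen bond forms, a carbon-oxygen bond forms, a carbon-nitrogen double bond becomes a single bond and a carbon-oxygen double bond becomes a single bond; the steps of its class, steps that start from two molecules, taken from a public data set and computed anew, all share this pattern of bonds between the same elements. Membership goes by the changing bonds and by which of them share an atom, not by what else the molecules bear; the largest member has 9 non-hydrogen atoms.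

One molecule, `C/[CH:8]=[N:3]/O`, is the oxime of acetaldehyde. Its C8 bears a methyl group and one hydrogen and is doubly bonded to N3, and N3 carries the hydroxyl group. The other molecule, `C[C:7](N)=[O:1]`, is acetamide, whose C7 bears a methyl group and an amino group and is doubly bonded to O1. Between the two molecules the new bond C7-N3 forms, joining the amide carbon to the oxime nitrogen, and the new bond O1-C8 forms, joining the amide oxygen to the oxime carbon. C7-O1 drops to a single bond, and C8-N3 drops to a single bond. At the saddle point the reacting atoms C7, N3, C8 and O1 form a ring of four atoms. The product, `C[CH:8]1[O:1][C:7](C)(N)[N:3]1O`, holds a new four-membered ring of two carbons, one oxygen and one nitrogen. In it C7 bears a methyl group, an amino group, O1 and N3, and C8 bears a methyl group, a hydrogen, O1 and N3.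

Barriers from the separated molecules, in electronic energy, in the gas phase, on geometries optimised at B3LYP-D3(BJ)/def2-SVP. -5.8 kcal/mol: by so much this step's barrier moves from B3LYP/def2-SVP, 56.5 kcal/mol, to B3LYP-D3(BJ)/def2-SVP, 50.7 kcal/mol. For that change the class's median is -4.7 kcal/mol over 88 steps computed alike; eight of ten lie between -5.9 kcal/mol and -3.9 kcal/mol; this step lies inside that span. For a next step of this class computed alike, add the class's median to its barrier at B3LYP/def2-SVP and allow 1.2 kcal/mol either way for the barrier at B3LYP-D3(BJ)/def2-SVP: in the class itself that held for eight of ten or more of the steps. This step's own barriers, 56.5 kcal/mol at B3LYP/def2-SVP and 50.7 kcal/mol at B3LYP-D3(BJ)/def2-SVP, differ by 5.8 kcal/mol; the class's median added gives a sum of 51.8 kcal/mol, 1.1 kcal/mol away: within the allowance. This step belongs to the 88 steps counted.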